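The question is how high the barrier of the step `C[C:9](=[CH2:3])[CH2:7][S@@:4](C)=[N:6]C(=O)c1ccc(Cl)cc1>>C[C:9]([CH2:3][N:6](C(=O)c1ccc(Cl)cc1)[S:4]C)=[CH2:7]` is, and what that height depends on.

In the reactant, S4 carries a methyl group and N6, and it holds the allyl chain through C7. N6 bears the para-chlorobenzoyl group. C9 carries a methyl group and a double bond to the methylene end C3. In the product, N6 carries the para-chlorobenzoyl group, C3 and S4, and S4 keeps its methyl group. So C3-N6 forms, C7-S4 breaks, C9-C7 rises to a double bond, and C3-C9 and S4-N6 each drop to a single bond. The step drawn here, read from left to right, is a [2,3] rearrangement of an allyl sulfilimine to an N-allyl sulfenamide.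

The forecaster reasoned that the sulfur-nitrogen linkage kept both ends of the array close together. It expected the cyclic arrangement to cost little to reach, and it expected the acyl group on N6 to raise the barrier slightly. The forecaster argued that the step would swap the ylide-like sulfur-nitrogen bond and a carbon-sulfur bond for an ordinary sulfur-nitrogen bond and a strong carbon-nitrogen bond. It expected this exchange to release energy, and it thought the acyl stabilisation of the reactant would moderate the release.

Now the height of the climb. The setting, unless another is named: electronic energy, ωB97M-V/def2-TZVP//B3LYP-D3(BJ)/def2-SVP, the gas phase, with a barrier measured from the reactant at its lowest located minimum. The calculation gives a barrier that comes to 28.6 kcal/mol in electronic energy above the reactant at its lowest located minimum at ωB97M-V/def2-TZVP//B3LYP-D3(BJ)/def2-SVP in the gas phase. The blind forecast of 21.0 kcal/mol for the barrier in electronic energy above the reactant at its lowest located minimum at ωB97M-V/def2-TZVP//B3LYP-D3(BJ)/def2-SVP in the gas phase proved 7.6 kcal/mol too low.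

The starting point of the count comes next. The end of the path offers a zero of its own, with a barrier that comes to 28.6 kcal/mol in electronic energy above the minimum at the reactant end of the path at ωB97M-V/def2-TZVP//B3LYP-D3(BJ)/def2-SVP in the gas phase.

The level of theory is the other choice. On the geometries optimised at B3LYP-D3(BJ)/def2-SVP, the saddle point's and those of the minima on both sides, the barrier in electronic energy above the reactant at its lowest located minimum in the gas phase comes to 17.4 kcal/mol at B3LYP-D3(BJ)/def2-SVP, 17.9 kcal/mol at B3LYP-D3(BJ)/6-31G(d), 27.3 kcal/mol at M06-2X/def2-TZVP, 24.3 kcal/mol at ωB97X-D/def2-SVP and 28.6 kcal/mol at ωB97M-V/def2-TZVP. The geometry's own level serves as the reference for each shift. Set against B3LYP-D3(BJ)/def2-SVP, M06-2X/def2-TZVP//B3LYP-D3(BJ)/def2-SVP raises the barrier, counted from the reactant at its lowest located minimum, by 9.9 kcal/mol; both barriers are in electronic energy in the gas phase. Next in line, set against B3LYP-D3(BJ)/def2-SVP, ωB97X-D/def2-SVP//B3LYP-D3(BJ)/def2-SVP raises the barrier, counted from the reactant at its lowest located minimum, by 6.9 kcal/mol; both barriers are in electronic energy in the gas phase. Staying with one functional, set against B3LYP-D3(BJ)/def2-SVP, B3LYP-D3(BJ)/6-31G(d)//B3LYP-D3(BJ)/def2-SVP moves the barrier, counted from the reactant at its lowest located minimum, by 0.5 kcal/mol: the two values count as about the same; both barriers are in electronic energy in the gas phase.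

The step ends at the product `C=C(C)CN(SC)C(=O)c1ccc(Cl)cc1`. The path yields a reaction energy that comes to -18.1 kcal/mol in electronic energy between the minima at the two ends of the path at B3LYP-D3(BJ)/def2-SVP in the gas phase. The same path yields a reaction energy that comes to -12.2 kcal/mol in electronic energy between the minima at the two ends of the path at ωB97M-V/def2-TZVP//B3LYP-D3(BJ)/def2-SVP in the gas phase. The two species yield a reaction energy that comes to -14.7 kcal/mol in electronic energy between the reactant and the product, each at its lowest located minimum at ωB97M-V/def2-TZVP//B3LYP-D3(BJ)/def2-SVP in the gas phase. The blind forecast of -19.0 kcal/mol for the reaction energy in electronic energy between the reactant and the product, each at its lowest located minimum at ωB97M-V/def2-TZVP//B3LYP-D3(BJ)/def2-SVP in the gas phase proved 4.3 kcal/mol too low.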